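Take the reaction as drawn, `O=c1o[cH:5][cH:3][c:1](C(F)(F)F)[cH:8]1.CO[C:7]#[CH:9]>>CO[C:7]1=[CH:9][C@@H:8]2C(=O)O[C@H:5]1[CH:3]=[C:1]2C(F)(F)F`, and tell me what you find on and next to the atoms that react.

The step drawn here, read from left to right, is a Diels-Alder reaction of a 2-pyrone with an alkyne.

Look at the pyrone on the left. C1 carries the trifluoromethyl group, and C3, C5 and C8 each carry one hydrogen. C5 is bonded to the ring oxygen, and C8 to the carbonyl carbon of the ring. And the partner? Its triple bond, C9-C7, joins a C7 that carries the methoxy group to a C9 that carries one hydrogen.

Which new bonds does the product side show? Two bonds form: C8-C9 and C5-C7. You can read the pairing straight off: the hydrogen-bearing alkyne carbon C9 is bonded to the carbon beside the carbonyl, and the methoxy-bearing C7 to the carbon beside the ring oxygen. What is gone? No bond is drawn as broken; the other changes are changes of bond order. Write the pyrone with localised double bonds, and C3-C5 and C8-C1 are its ring double bonds; each drops to a single bond. C1-C3 rises to a double bond. The triple bond C9-C7 stands as a double bond in the product.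

What is that product? A bridged bicycle: C5 and C8 are its bridgeheads, drawn as stereocentres with one hydrogen each, and three two-atom bridges link them: C7 with C9, C3 with C1, and the ring oxygen with the carbonyl carbon. The methoxy group stands on the double bond next to C5, and the trifluoromethyl group on the double bond next to C8.

The energies are electronic, in the gas phase; only the level of the energy changes: the geometries are those of B3LYP-D3(BJ)/def2-SVP; reaction energies are differences between the separate, relaxed molecules of the two sides. This step's reaction energy is -46.4 kcal/mol at M06-2X/def2-TZVP and -51.7 kcal/mol at ωB97M-V/def2-TZVP, a shift of -5.3 kcal/mol. For this class (389 counted steps), shifts run from -5.9 kcal/mol to -4.3 kcal/mol in eight cases of ten, with a median of -4.9 kcal/mol; among those counted, this step lies inside that span. For a further step in this class, take 4.9 kcal/mol off the value at M06-2X/def2-TZVP, and the result estimates its reaction energy at ωB97M-V/def2-TZVP, usually to within 1.0 kcal/mol, that span's farthest reach from its median; that margin is on the change of level alone. This step by the rule: -46.4 kcal/mol less 4.9 kcal/mol comes to -51.3 kcal/mol; the value computed at ωB97M-V/def2-TZVP is -51.7 kcal/mol, 0.4 kcal/mol away, inside the margin.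

How often such an estimate holds was counted on some computed cases of the class; for further cases it may hold less often.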